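The question is how high the barrier of the step `C[CH:5]=[C:9]=O.O=[C:6]=[CH:1]Cl>>C[C@H:5]1[C:9](=O)[C@H:1](Cl)[C:6]1=O` is, and which of several numbers deserves that name.

C5 bears the methyl group and is doubly bonded to C9, which is doubly bonded to oxygen. C1 bears the chlorine and is doubly bonded to C6, which is doubly bonded to the other oxygen. C5-C6 and C9-C1 are the new bonds. C5-C9 drops to a single bond, and C1-C6 drops to a single bond. The product ring holds four carbons, with the methyl group on C5, the chlorine on C1, and carbonyl groups at C9 and C6.

As drawn, from left to right, this step is a [2+2] cycloaddition of two ketenes to a cyclobutane-1,3-dione.

The forecaster reasoned that the methyl group should make C5 the better nucleophilic end. It reasoned that the chlorine should make C6 the better acceptor. The forecaster judged the pairing of C5 with C6 electronically matched. The forecaster pictured a crossed approach of the two molecules through an early transition structure. It reasoned that the first bond should then form easily. As to the reaction energy, the forecaster argued that converting two carbon-carbon double bonds into single bonds should release a great deal of energy. It expected the four-membered ring and the two opposed dipoles to give part of that gain back.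

For the energies, unless something else is named, an energy here is an electronic energy at ωB97M-V/def2-TZVP on geometries from B3LYP-D3(BJ)/def2-SVP in the gas phase, and a barrier is counted from the separated molecules. The saddle point stands at a barrier of 11.4 kcal/mol in electronic energy above the separated molecules at ωB97M-V/def2-TZVP//B3LYP-D3(BJ)/def2-SVP in the gas phase. The blind forecast of 22.0 kcal/mol for the barrier in electronic energy above the separated molecules at ωB97M-V/def2-TZVP//B3LYP-D3(BJ)/def2-SVP in the gas phase lies 10.6 kcal/mol over the calculated value.

Zero-point energy comes next, with a barrier of 13.1 kcal/mol in electronic energy with zero-point energy above the separated molecules at ωB97M-V/def2-TZVP//B3LYP-D3(BJ)/def2-SVP in the gas phase. Enthalpy brings a barrier of 12.3 kcal/mol in enthalpy above the separated molecules at ωB97M-V/def2-TZVP//B3LYP-D3(BJ)/def2-SVP in the gas phase. Free energy enters with a barrier of 25.5 kcal/mol in free energy (harmonic, 1 atm) above the separated molecules at ωB97M-V/def2-TZVP//B3LYP-D3(BJ)/def2-SVP in the gas phase. The treatment of low modes after Grimme gives each vibration an entropy between that of a harmonic oscillator and that of a free rotor, closer to the rotor the softer the vibration, while zero-point energy and enthalpy stay harmonic. That treatment yields a barrier of 25.8 kcal/mol in free energy (low modes after Grimme, 1 atm) above the separated molecules at ωB97M-V/def2-TZVP//B3LYP-D3(BJ)/def2-SVP in the gas phase. A change of standard state gives a barrier of 23.6 kcal/mol in free energy (harmonic, 1 M) above the separated molecules at ωB97M-V/def2-TZVP//B3LYP-D3(BJ)/def2-SVP in the gas phase. The same standard state with the Grimme treatment gives a barrier of 23.9 kcal/mol in free energy (low modes after Grimme, 1 M) above the separated molecules at ωB97M-V/def2-TZVP//B3LYP-D3(BJ)/def2-SVP in the gas phase.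

The step ends in a -28.1 kcal/mol reaction energy in electronic energy between the minima at the two ends of the path at ωB97M-V/def2-TZVP//B3LYP-D3(BJ)/def2-SVP in the gas phase. The geometry method itself gives a -26.7 kcal/mol reaction energy in electronic energy between the minima at the two ends of the path at B3LYP-D3(BJ)/def2-SVP in the gas phase. The calculation also finds a -31.4 kcal/mol reaction energy in electronic energy between the separate, relaxed molecules of the two sides at ωB97M-V/def2-TZVP//B3LYP-D3(BJ)/def2-SVP in the gas phase. The blind forecast of -26.0 kcal/mol for the reaction energy in electronic energy between the separate, relaxed molecules of the two sides at ωB97M-V/def2-TZVP//B3LYP-D3(BJ)/def2-SVP in the gas phase lies 5.4 kcal/mol over the calculated value.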